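`C[C@H](c1cccc(C(F)(F)F)c1)[CH:8]=[O+:3][BH3-:7]`

Let us start with what sits on the reacting atoms. B7 carries three hydrogens, one of them H7, and it is bound to O3. O3 is double-bonded to C8 and carries the positive formal charge, while B7 carries the negative one. C8 has one hydrogen of its own and a carbon neighbour bearing a methyl group and an aryl ring, and that ring carries a trifluoromethyl group.

We write the reaction on the board: `C[C@H](c1cccc(C(F)(F)F)c1)[CH:8]=[O+:3][BH3-:7]>>C[C@H](c1cccc(C(F)(F)F)c1)[CH2:8][O:3][BH2:7]`.

As drawn, from left to right, this step is a hydride shift from boron to carbon in the Lewis adduct of a borane and a carbonyl compound.

H7-C8 forms, B7-H7 breaks, and C8-O3 drops to a single bond in the same step.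

How high should the climb be? The forecaster reasoned that the bound boron should polarize the carbonyl strongly. It thought that C8 would carry positive character and that H7 would sit close by. It judged that the close contact and the driving force should outweigh the geometric cost of the shift.

And how far down should the step go? The forecaster argued that a weak boron-hydrogen bond and the carbon-oxygen pi bond would give way to a strong carbon-hydrogen bond. It expected the dative link between O3 and B7 to become a covalent single bond, and it reasoned that the formal charges would disappear.

Before we write any energy, we settle the convention: unless something else is named, an energy here is an electronic energy at ωB97M-V/def2-TZVP on geometries from B3LYP-D3(BJ)/def2-SVP in the gas phase, and a barrier is counted from the reactant at its lowest located minimum. The calculation places the saddle point at a 13.5 kcal/mol barrier in electronic energy above the reactant at its lowest located minimum at ωB97M-V/def2-TZVP//B3LYP-D3(BJ)/def2-SVP in the gas phase.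

The blind forecast of 10.0 kcal/mol for the barrier in electronic energy above the reactant at its lowest located minimum at ωB97M-V/def2-TZVP//B3LYP-D3(BJ)/def2-SVP in the gas phase came out 3.5 kcal/mol too low.

Now we walk through the kinds of energy. Zero-point energy brings us to a 12.6 kcal/mol barrier in electronic energy with zero-point energy above the reactant at its lowest located minimum at ωB97M-V/def2-TZVP//B3LYP-D3(BJ)/def2-SVP in the gas phase. For the enthalpy we write a 12.3 kcal/mol barrier in enthalpy above the reactant at its lowest located minimum at ωB97M-V/def2-TZVP//B3LYP-D3(BJ)/def2-SVP in the gas phase. Free energy comes next, with a 13.1 kcal/mol barrier in free energy (harmonic, 1 atm) above the reactant at its lowest located minimum at ωB97M-V/def2-TZVP//B3LYP-D3(BJ)/def2-SVP in the gas phase.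

The treatment of low modes after Grimme gives each vibration an entropy between that of a harmonic oscillator and that of a free rotor, the softer the vibration the closer to the rotor, while zero-point energy and enthalpy stay harmonic. With that treatment we have a 13.0 kcal/mol barrier in free energy (low modes after Grimme, 1 atm) above the reactant at its lowest located minimum at ωB97M-V/def2-TZVP//B3LYP-D3(BJ)/def2-SVP in the gas phase.

The change of standard state gives us a 13.1 kcal/mol barrier in free energy (harmonic, 1 M) above the reactant at its lowest located minimum at ωB97M-V/def2-TZVP//B3LYP-D3(BJ)/def2-SVP in the gas phase. Its partner with the soft modes treated as above is a 13.0 kcal/mol barrier in free energy (low modes after Grimme, 1 M) above the reactant at its lowest located minimum at ωB97M-V/def2-TZVP//B3LYP-D3(BJ)/def2-SVP in the gas phase.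

What about the starting point of the count? The minimum at the reactant end of the path is a zero of its own, and from there we have a 13.5 kcal/mol barrier in electronic energy above the minimum at the reactant end of the path at ωB97M-V/def2-TZVP//B3LYP-D3(BJ)/def2-SVP in the gas phase.

Where does the step lead? The path ends at a -38.3 kcal/mol reaction energy in electronic energy between the minima at the two ends of the path at ωB97M-V/def2-TZVP//B3LYP-D3(BJ)/def2-SVP in the gas phase. We also have a -37.9 kcal/mol reaction energy in electronic energy between the minima at the two ends of the path at B3LYP-D3(BJ)/def2-SVP in the gas phase. Then comes a -39.4 kcal/mol reaction energy in electronic energy between the separate, relaxed molecules of the two sides at ωB97M-V/def2-TZVP//B3LYP-D3(BJ)/def2-SVP in the gas phase.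

The blind forecast of -38.0 kcal/mol for the reaction energy in electronic energy between the separate, relaxed molecules of the two sides at ωB97M-V/def2-TZVP//B3LYP-D3(BJ)/def2-SVP in the gas phase came out 1.4 kcal/mol too high, which counts as a hit.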